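`CC(=O)[N-:8][N+:2](C)=[CH2:4].C1CC1[CH:3]=[CH2:5]`

Two bonds have to be made, C4-C3 and N8-C5, and none is broken outright. The partners are `CC(=O)[N-:8][N+:2](C)=[CH2:4]` and `C1CC1[CH:3]=[CH2:5]`. In the first, C4 is a methylene carbon drawn with a double bond to the positively charged N2, and N2 is joined to N8, which carries the negative charge and the acetyl group. In the second, C3 bears the cyclopropyl ring and C5 is the methylene end of the alkene. As C4-C3 forms and N8-C5 forms, C4-N2 drops to a single bond and C3-C5 drops to a single bond. The atoms N8, N2, C4, C3 and C5 then make up a five-membered ring in `CC(=O)[N:8]1[N:2](C)[CH2:4][C@@H:3](C2CC2)[CH2:5]1`, with the cyclopropyl ring still attached to C3. The saddle point located for this step has the endo shape.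

What has to be fixed before any energy means something? The convention comes next: the level is B3LYP-D3(BJ)/def2-SVP in the gas phase and the energies are given in electronic energy, unless something else is named; a barrier is counted from the separated molecules. The saddle point and the minima on both sides were optimised at that level alone, and every other level is a single point on those same structures.

How much of a quoted barrier belongs to this step, and how much to the level named beside it? Which way does each change of level push the number, and by how much?

Keep the method and take the other basis set: set against B3LYP-D3(BJ)/def2-SVP, B3LYP-D3(BJ)/def2-TZVP//B3LYP-D3(BJ)/def2-SVP raises the barrier, counted from the separated molecules, by 4.0 kcal/mol, both in electronic energy in the gas phase. Keep the basis set of the geometry and change the method: set against B3LYP-D3(BJ)/def2-SVP, ωB97X-D/def2-SVP//B3LYP-D3(BJ)/def2-SVP raises the barrier, counted from the separated molecules, by 2.3 kcal/mol, both in electronic energy in the gas phase.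

What, then, are the heights themselves? Taken in that order of levels, the barrier in electronic energy above the separated molecules in the gas phase, always with the saddle point and the minima on both sides as optimised at B3LYP-D3(BJ)/def2-SVP, comes to 8.0 kcal/mol at B3LYP-D3(BJ)/def2-SVP, 12.0 kcal/mol at B3LYP-D3(BJ)/def2-TZVP and 10.3 kcal/mol at ωB97X-D/def2-SVP.

A sceptic asks the same of the energy released on closing the ring. At the geometry's own level the computation yields a reaction energy in electronic energy between the separate, relaxed molecules of the two sides at B3LYP-D3(BJ)/def2-SVP in the gas phase that comes to -46.3 kcal/mol. With the other basis set the single points give a reaction energy in electronic energy between the separate, relaxed molecules of the two sides at B3LYP-D3(BJ)/def2-TZVP//B3LYP-D3(BJ)/def2-SVP in the gas phase that comes to -38.3 kcal/mol. The remaining level returns a reaction energy in electronic energy between the separate, relaxed molecules of the two sides at ωB97X-D/def2-SVP//B3LYP-D3(BJ)/def2-SVP in the gas phase that comes to -55.6 kcal/mol.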